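Which bonds have to be made and broken in `CC[S+:9]([CH2:5][CH3:8])[CH-:2]c1ccc(C#N)cc1>>[CH2:8]=[CH2:5].CC[S:9][CH2:2]c1ccc(C#N)cc1`?

H8-C2 forms, H8-C8 breaks and C5-S9 breaks. The step drawn here, read from left to right, is an alpha',beta elimination of a free sulfonium ylide over five centres, the ylide carbon taking the beta hydrogen, giving an alkene and a sulfide.

On the left stands one molecule, the ylide `CC[S+:9]([CH-:2]c1ccc(C#N)cc1)[CH2:5][CH3:8]`. Its sulfur, S9, carries a formal positive charge and three carbons: C2, C5 and the methylene carbon of an unlabelled ethyl group. C2 carries the formal negative charge, and besides S9 it holds one hydrogen and a benzene ring. That ring has a cyano group para to C2. C5 is the methylene carbon of a further ethyl group, and C8 is the methyl carbon of that same group, with H8 as one of its three hydrogens.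

On the right stand two neutral molecules. One is ethene, `[CH2:8]=[CH2:5]`, built from C8 and C5 with their hydrogens; C8-C5 rises to a double bond. The other is the sulfide `CC[S:9][CH2:2]c1ccc(C#N)cc1`, in which S9 holds two carbons, those of the unlabelled ethyl group and C2. C2 is a methylene carbon here, with the former H8 as one of its two hydrogens, and it stands between S9 and the ring.

One set of geometries, optimised at B3LYP-D3(BJ)/def2-SVP, serves both levels; a reaction energy is the difference between the separate, relaxed molecules of the two sides; all energies are electronic energies in the gas phase. This step's reaction energy is -15.6 kcal/mol at B3LYP-D3(BJ)/def2-SVP and -16.1 kcal/mol at ωB97M-V/def2-TZVP, a shift of -0.5 kcal/mol. In this class, with 62 steps counted, the median shift is +2.9 kcal/mol, with eight of ten between +0.6 kcal/mol and +4.4 kcal/mol; this step, not one of those counted, lies under that span. On a further step of the class, the estimate of the reaction energy at ωB97M-V/def2-TZVP is the value at B3LYP-D3(BJ)/def2-SVP plus 2.9 kcal/mol; 2.3 kcal/mol is the margin, that span's farthest reach from its median; the margin tells how well the one level can stand in for the other in this class, not how accurate either is; a margin of more than half the median (2.3 kcal/mol on 2.9 kcal/mol) leaves the sign of the shift settled in eight cases of ten and its size open between +0.6 kcal/mol and +4.4 kcal/mol: what carries over is which way, not how far. This step by the rule: -15.6 kcal/mol plus 2.9 kcal/mol comes to -12.7 kcal/mol; the value computed at ωB97M-V/def2-TZVP is -16.1 kcal/mol, 3.4 kcal/mol away, outside the margin; without the median shift the two values lie 0.5 kcal/mol apart: on this step the rule widens the gap.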